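Look at the bonds in `C[Se@@:2](=[O:9])[CH:6]1CCC(C=O)(C=O)C[CH2:3]1>>C[Se:2][OH:9].O=CC1(C=O)CC[CH:6]=[CH:3]C1`: H3-O9 has to form, while H3-C3 and C6-Se2 have to break. As drawn, from left to right, this step is a selenoxide syn elimination. Now read the drawing atom by atom. Se2 carries a methyl group, O9 and the ring carbon C6, and C3 is a ring neighbour of C6. The ring has six members, and another of its carbons carries two formyl groups. In the products C3-C6 rises to a double bond, Se2-O9 drops to a single bond, and Se2 keeps its methyl group and O9, which now bears the former H3.

The saddle point and the minima on both sides were optimised at B3LYP-D3(BJ)/def2-SVP, in gas phase. Every other level you meet today is a single-point energy on those structures. So what is open? How high is the barrier, and how far does that number differ from level to level?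

Here the level is B3LYP-D3(BJ)/def2-SVP in the gas phase, energies are told in electronic energy and a barrier is measured from the minimum at the reactant end of the path, save where something else is named. For this step you have a barrier of 16.5 kcal/mol above the minimum at the reactant end of the path, in electronic energy at B3LYP-D3(BJ)/def2-SVP in the gas phase. What about the same level with the dispersion term left out? The calculation gives a barrier of 15.7 kcal/mol above the minimum at the reactant end of the path, in electronic energy at B3LYP/def2-SVP//B3LYP-D3(BJ)/def2-SVP in the gas phase. Keep that functional, take another basis set, and you arrive at a barrier of 17.4 kcal/mol above the minimum at the reactant end of the path, in electronic energy at B3LYP/6-31G(d)//B3LYP-D3(BJ)/def2-SVP in the gas phase. Put the dispersion term back, with a third basis set, and you have a barrier of 19.1 kcal/mol above the minimum at the reactant end of the path, in electronic energy at B3LYP-D3(BJ)/def2-TZVP//B3LYP-D3(BJ)/def2-SVP in the gas phase. Two other functionals remain. The first brings a barrier of 22.8 kcal/mol above the minimum at the reactant end of the path, in electronic energy at M06-2X/6-31G(d)//B3LYP-D3(BJ)/def2-SVP in the gas phase. The second brings a barrier of 22.5 kcal/mol above the minimum at the reactant end of the path, in electronic energy at ωB97X-D/def2-SVP//B3LYP-D3(BJ)/def2-SVP in the gas phase.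

Now the other end of the path: where do the products lie? Start with a -11.6 kcal/mol reaction energy between the minima at the two ends of the path, in electronic energy at B3LYP-D3(BJ)/def2-SVP in the gas phase. With the dispersion term left out, you get a -15.2 kcal/mol reaction energy between the minima at the two ends of the path, in electronic energy at B3LYP/def2-SVP//B3LYP-D3(BJ)/def2-SVP in the gas phase. The next basis set brings a -12.3 kcal/mol reaction energy between the minima at the two ends of the path, in electronic energy at B3LYP/6-31G(d)//B3LYP-D3(BJ)/def2-SVP in the gas phase. The third gives a -9.5 kcal/mol reaction energy between the minima at the two ends of the path, in electronic energy at B3LYP-D3(BJ)/def2-TZVP//B3LYP-D3(BJ)/def2-SVP in the gas phase. The two other functionals bring a -10.5 kcal/mol reaction energy between the minima at the two ends of the path, in electronic energy at M06-2X/6-31G(d)//B3LYP-D3(BJ)/def2-SVP in the gas phase and a -10.4 kcal/mol reaction energy between the minima at the two ends of the path, in electronic energy at ωB97X-D/def2-SVP//B3LYP-D3(BJ)/def2-SVP in the gas phase.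

Back to the barrier, and set each level against the geometry's own. What does the dispersion term do? At B3LYP-D3(BJ)/def2-SVP, in electronic energy, the D3(BJ) dispersion term moves the barrier, counted from the minimum at the reactant end of the path, by 0.8 kcal/mol: the two values count as about the same. And the next level? In electronic energy in the gas phase, the change from B3LYP-D3(BJ)/def2-SVP to B3LYP/6-31G(d)//B3LYP-D3(BJ)/def2-SVP moves the barrier, counted from the minimum at the reactant end of the path, by 0.9 kcal/mol: the two values count as about the same. What of the third basis set? In electronic energy in the gas phase, the change from B3LYP-D3(BJ)/def2-SVP to B3LYP-D3(BJ)/def2-TZVP//B3LYP-D3(BJ)/def2-SVP raises the barrier, counted from the minimum at the reactant end of the path, by 2.6 kcal/mol. Then come the two other functionals. In electronic energy in the gas phase, the change from B3LYP-D3(BJ)/def2-SVP to M06-2X/6-31G(d)//B3LYP-D3(BJ)/def2-SVP raises the barrier, counted from the minimum at the reactant end of the path, by 6.3 kcal/mol. For the last of them, in electronic energy in the gas phase, the change from B3LYP-D3(BJ)/def2-SVP to ωB97X-D/def2-SVP//B3LYP-D3(BJ)/def2-SVP raises the barrier, counted from the minimum at the reactant end of the path, by 6.0 kcal/mol.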